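Which bonds change in the step from the reactant `COC[C:4]#[N+:8][CH-:6][C:2](OC)=[O:1]` to the product `COC[c:4]1[n:8][cH:6][c:2](OC)[o:1]1`, and what is its barrier?

In the reactant, C4 carries a methoxymethyl group and C2 belongs to a methyl ester, with O1 as its carbonyl oxygen and a methoxy group as its other substituent. As drawn, from left to right, this step is a ring closure of a C-acyl nitrile ylide to an oxazole.

C4 is triply bonded to N8, which bears a formal positive charge. N8 is also bonded to C6, a carbon with one hydrogen and a formal negative charge, and C6 is bonded to C2. The atoms C4, N8, C6, C2 and O1 form an open chain with C4 and O1 at its two ends. C4-O1 forms, and this new bond closes a five-membered ring in which O1 is the ring oxygen and N8 the ring nitrogen. In a drawing of the product with localised bonds, C4-N8 drops to a double bond, C6-C2 rises to a double bond and C2-O1 drops to a single bond. The product carries no formal charges.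

Each barrier stands above the reactant at its lowest located minimum; the barriers told here are electronic energies, all at B3LYP-D3(BJ)/def2-SVP; a solvent model enters by single points alone, on the geometries optimised in the gas phase. The barrier of this step is 9.3 kcal/mol in the gas phase, 9.8 kcal/mol in a conductor-like polarizable continuum model of toluene: the change of medium shifts the barrier by +0.5 kcal/mol. Taking the 38 counted steps of the class together, the barrier shifts by a median of +0.6 kcal/mol, in eight of ten steps by +0.3 kcal/mol to +0.9 kcal/mol; this step, itself counted, lies within that span. When a further step of the class is taken up, add 0.6 kcal/mol to the value in the gas phase, and the result estimates that step's barrier in the conductor-like model of toluene, in most cases within 0.3 kcal/mol, the farthest that the span runs from its median; such a margin leaves the continuum model's own error aside. Taking this step as the case, 9.3 kcal/mol plus 0.6 kcal/mol is 9.9 kcal/mol; the calculation in the conductor-like model of toluene gives 9.8 kcal/mol; the two lie 0.1 kcal/mol apart, inside the margin; had nothing been added, 0.5 kcal/mol would lie between the two.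

How often such an estimate holds was counted on some computed cases of the class; for further cases it may hold less often.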